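Let us start at the reactant end of the path, with the two molecules as drawn on the board: `C[C:4](C)=[S+:9][O-:6].CC(C)(C)C[C:2]#[CH:8]>>CC(C)(C)C[C:2]1=[CH:8][C:4](C)(C)[S:9][O:6]1`. The step drawn here, read from left to right, is a 1,3-dipolar cycloaddition of a sulfine (a thiocarbonyl oxide) to an alkyne.

Take the left-hand side piece by piece. The sulfine is `C[C:4](C)=[S+:9][O-:6]`. C4 carries two methyl groups and a double bond to S9. S9 has a formal positive charge and is bonded to O6, which has a formal negative charge. So C4, S9 and O6 form a chain of three atoms, with C4 and O6 at its two ends.

The alkyne is `CC(C)(C)C[C:2]#[CH:8]`. C8 is the terminal carbon and carries the hydrogen. C2 carries a methylene group, and that methylene leads on to a tert-butyl group. C8 and C2 share the triple bond.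

Now the right-hand side: `CC(C)(C)C[C:2]1=[CH:8][C:4](C)(C)[S:9][O:6]1`. C4, S9, O6, C2 and C8 make a ring of five atoms. Let us count what the drawing demands. Two bonds form: C4-C8 is a new bond, and O6-C2 is a new bond. C4-S9 drops to a single bond. C8-C2 is triple on the left and double on the right. C4 still has its two methyl groups, C8 still has its hydrogen, and C2 still has the chain that ends in the tert-butyl group. The formal charges on S9 and O6 are gone on the right.

Two conventions go on the board now. For the numbers, energies are given in electronic energy at B3LYP-D3(BJ)/def2-SVP in the gas phase, unless something else is named, and a barrier is counted from the complex of the two partners. The charges are IAO charges and the bond orders are of Wiberg's kind, in the IAO basis.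

With those in place, we walk the path from the reactant end. Where does the transition state lie? The transition state lies at 35% of the stretch of the path in which the bonds change. Judged by how far the bond changes have come, the transition state is early.

How far apart do C4 and C8 stand at that point, and O6 and C2? At 35% of the stretch of the path in which the bonds change the electronic energy at B3LYP-D3(BJ)/def2-SVP in the gas phase is 22.5 kcal/mol above the complex of the two partners, with C4-C8 at 2.14 Å (bond order 0.38), O6-C2 at 2.27 Å (0.25).

And how high is that saddle point? The climb comes out as a barrier in electronic energy above the complex of the two partners at B3LYP-D3(BJ)/def2-SVP in the gas phase that comes to 22.5 kcal/mol. Beside it stands a barrier in electronic energy above the complex of the two partners at ωB97M-V/def2-TZVP//B3LYP-D3(BJ)/def2-SVP in the gas phase that comes to 29.2 kcal/mol. Along the path the bonds change in one stage.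

Beyond the saddle point we stay with the same atoms. What lengths and bond orders do C4-C8 and O6-C2 reach on the way down? At 76% of the stretch of the path in which the bonds change the electronic energy at B3LYP-D3(BJ)/def2-SVP in the gas phase is 6.8 kcal/mol below the complex of the two partners, with C4-C8 at 1.66 Å (bond order 0.90), O6-C2 at 1.81 Å (0.74). The point at 76% of that stretch is not the path's end: its energy stands 41.2 kcal/mol above the minimum at the product end of the path. For the step as a whole, the calculation gives a reaction energy in electronic energy between the minima at the two ends of the path at B3LYP-D3(BJ)/def2-SVP in the gas phase that comes to -48.0 kcal/mol. A basis as small as def2-SVP describes oxidised sulfur poorly. With the geometries unchanged, a better level, ωB97M-V/def2-TZVP, gives this step a reaction energy of -39.7 kcal/mol.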